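Let us put `N/[N:1]=[CH:4]\C[C:7](=[O:3])O` on the board beside `N[N:1]1[O:3][C@@:7]2(O)C[C@@H:4]12` and begin where the forecaster began. The forecaster pictured a single closure in which the carbon-nitrogen double bond and the acid carbonyl would add across each other. It reasoned that a four-centre addition of two double bonds should be electronically unfavourable. It argued that the one-carbon tether should be too short to let the two pi systems meet in any relaxed way, so the barrier was expected to be very high. The forecaster thought the terminal amino group would push electron density through N1 onto C4, and it thought the carbonyl carbon C7 would take that density up. The carbon-carbon contact should therefore be the tighter of the two at the saddle point, and the oxygen was expected to pair with nitrogen at a greater distance. The forecaster judged the product to lie well above the open chain in energy, so the transition state should look like the product.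

Now we read the drawing with its labels, `N/[N:1]=[CH:4]\C[C:7](O)=[O:3]>>N[N:1]1[O:3][C@@:7]2(O)C[C@@H:4]12`. Two bonds form: C7-C4 closes, and N1-O3 closes. In the drawn product C4, C7 and the methylene carbon make a three-membered ring, and N1, O3, C7 and C4 make a four-membered one. C4-N1 drops to a single bond, and C7-O3 drops to a single bond. At the transition state the reacting atoms form a ring of four atoms.

What does the geometry of the saddle point look like? For the carbon-carbon contact the optimised structure has a C7-C4 distance of 1.57 Å at the transition state, and the path ends with a C7-C4 distance of 1.50 Å at the product end of the path. The blind forecast of 1.85 Å for C7-C4 at the transition state is 0.28 Å longer than the calculated value. We move across the ring to the other contact, where we find an N1-O3 distance of 2.11 Å, set against an N1-O3 distance of 1.57 Å at the product end of the path. On that distance, the blind forecast of 2.00 Å for N1-O3 at the transition state is 0.11 Å shorter than the calculated value and counts as a hit.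

How far have the bonds come? One convention before we go on: bond orders are Wiberg bond orders in the IAO basis and charges are IAO charges, at B3LYP-D3(BJ)/def2-SVP. In those terms C7-C4 has covered 83% of the way to its product bond order at the transition state, while N1-O3 has covered 41% of the way to its product bond order. The two bonds drawn double in the open chain stand as C4-N1 with a bond order of 1.03 and C7-O3 with a bond order of 1.16. Across the pair, the two forming bonds have made 62% of their change in bond order on average. As to where the saddle point sits on the path, the blind forecast that the transition state would be late holds: the transition state is late.

That leaves the height of the climb, and here we fix our bookkeeping: barriers are counted from the minimum at the reactant end of the path; unless something else is named they are given in electronic energy, in the gas phase, at ωB97M-V/def2-TZVP//B3LYP-D3(BJ)/def2-SVP. The other end of the path we place by a reaction energy in electronic energy between the minima at the two ends of the path at ωB97M-V/def2-TZVP//B3LYP-D3(BJ)/def2-SVP in the gas phase that comes to 84.6 kcal/mol. For the saddle point itself the calculation gives a barrier of 98.7 kcal/mol in electronic energy above the minimum at the reactant end of the path at ωB97M-V/def2-TZVP//B3LYP-D3(BJ)/def2-SVP in the gas phase. Concerning this height, the blind forecast of 60.0 kcal/mol for the barrier in electronic energy above the minimum at the reactant end of the path at ωB97M-V/def2-TZVP//B3LYP-D3(BJ)/def2-SVP in the gas phase lies 38.7 kcal/mol under the calculated value.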